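Look at the step as drawn: `CCSc1ccc(-c2nccs2)c2c1[C:2](=[O:3])C[C@H](C)C2.[IrH+:5]<-1<-2<-3<-4<-5([N:4](S(C)(=O)=O)CC[NH2:7]5)<-[cH]5[cH]4[cH-]3[cH]2[cH]15>>CCSc1ccc(-c2nccs2)c2c1[C@H:2]([OH:3])C[C@H](C)C2.[Ir+:5]<-1<-2<-3<-45([N:4](CC[NH:7]5)S(C)(=O)=O)<-[cH-]5[cH]4[cH]3[cH]2[cH]51`. Start at the ethyl group on sulfur and walk along. That sulfur sits on a benzene ring, which also carries a five-membered thiazole ring and shares an edge with a six-membered ring holding the ketone, C2 doubly bonded to O3. Cross to the partner and you meet N7, which carries H7, then a chain of two carbons, then N4, and both nitrogens lead you to Ir5, which also holds H5. What sits on the metal? The ligands of Ir5 at the start include cyclopentadienyl and a mesylated ethylenediamine. An arrow marks a ligand atom that lends electrons to the metal, and neighbouring carbons with arrows are held side-on as one unit. The charges drawn on the metal and on its ring cancel, and the complex is neutral. The neural network potential OrbMol v2 provided structures and energies. At the start and at the end the two drawn molecules form one complex. In the arrangement computed, the aromatic ring on C2 faces the ring ligand of Ir5. And what happens between the partners? The step is a transfer of two hydrogens, one from iridium and one from nitrogen, to a carbonyl group. By the drawing, C2-H5 and O3-H7 form, and Ir5-H5 and N7-H7 break.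

The forecaster had the drawing, the kind of step, the method and a note on the starting form, and no number. The forecaster pictured one concerted outer-sphere passage in which the metal stayed clear of the carbonyl, with H5 going ahead onto C2 and H7 following from N7 to O3 along a hydrogen bond already in place, which made for an asynchronous saddle point. The forecaster reasoned that the bare ring was a weaker donor than a permethylated one, leaving the hydride only fairly strong, while the mesyl group on N4 drew away electron density, sharpened the acidity of the proton on N7 and promised to steady the metal amide formed afterwards. It judged that the ethylthio group pushed the carbonyl somewhat out of conjugation, which raised its electrophilicity a little while the same crowding impeded approach. It counted an attractive contact between the aryl ring and the ring on the metal as a help at the saddle point, and it took the hydrogen-bonded start as a stabilised minimum to climb from, and it read both as pointing to an unimposing barrier, mistakenly for the second, since a stabilised start in itself makes the climb higher. For the end it weighed the bonds traded against the unsaturated metal centre left behind and the alcohol held to the amide nitrogen, and it settled on near thermoneutrality, slightly uphill. At the transition state it placed the hydride well on its way to C2, with its bond to Ir5 stretched somewhat beyond the normal length.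

What did the calculation find? Take H5 first. In the first minimum Ir5-H5 is 1.59 Å, at the saddle point 1.93 Å. For Ir5-H5 at the saddle point the guess was 1.74 Å, 0.19 Å too short. At the transition state C2-H5 is 1.21 Å, in the second minimum 1.10 Å. The guess of 1.52 Å for C2-H5 at the saddle turned out 0.31 Å too long. Now follow H7. N7-H7 is 1.02 Å in the first minimum and 1.20 Å at the saddle point. The angle N7-H7-O3 is 168° at the saddle point. In the second minimum O3-H7 is 0.98 Å. The saddle-point length of O3-H7 is left out, as the method fixes it less well. At the saddle point the hydride lies nearer to carbon than to the metal but still bridges both, and the proton is on the move. What of the frame around them? At the transition state O3-C2 measures 1.33 Å; it is 1.22 Å in the first minimum and 1.42 Å in the second minimum. In the first minimum Ir5-N7 is 2.13 Å, at the saddle point 2.08 Å, in the second minimum 1.97 Å. At the transition state Ir5-N4 is 2.04 Å; it is 2.08 Å in the first minimum and 1.99 Å in the second minimum.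

How do the energies run? OrbMol v2 imitates ωB97M-V/def2-TZVPD; a small network taught at this level on similar steps corrected its electronic energies. Electronic energies contain no zero-point energy, while a hydrogen moves in this step. Energies are gas-phase electronic energy, measured from the first minimum. The step climbs over a barrier of 29.8 kcal/mol. The start is one located arrangement of the partners, in one conformer, which need not be the lowest. The end lies 16.3 kcal/mol above the start. The end then faces a return barrier of 13.5 kcal/mol. The forecast of 11.0 kcal/mol for the barrier came out 18.8 kcal/mol too low. For end minus start the guess was 3.0 kcal/mol, 13.3 kcal/mol too low. The earlier and later steps of the cycle were not calculated.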